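`N#C[C:7]([CH:8]=[CH2:1])=[CH2:2].C/[CH:9]=[CH:4]/[N+](=O)[O-]`

Two carbon-carbon bonds have to be made in every member of this series: C1-C4 forms and C2-C9 forms. No bond of the drawn reactants is broken outright. Within the diene, C1-C8 drops to a single bond and C7-C2 drops to a single bond, while C8-C7 rises to a double bond; in the nitroalkene, C4-C9 drops to a single bond. The six labelled atoms are those that end up in the cyclohexene ring of the product. For the cyano member the whole change reads `N#C[C:7]([CH:8]=[CH2:1])=[CH2:2].C/[CH:9]=[CH:4]/[N+](=O)[O-]>>C[C@H:9]1[CH2:2][C:7](C#N)=[CH:8][CH2:1][C@@H:4]1[N+](=O)[O-]`.

What is common to the five members can be read off the drawn structures. The nitroalkene, `C/[CH:9]=[CH:4]/[N+](=O)[O-]`, is the same throughout: C4 carries the nitro group and C9 carries a methyl group. The diene has two methylene ends, C1 and C2, and two inner carbons, C8 and C7. The position that varies is the group on C7. C7 is bonded directly to C2, one of the two bond-forming ends, and is separated from C1 by C8. The varied group therefore stands next to the C2-C9 contact and at a distance of two atoms from the C1-C4 contact, and in the product it sits on the new ring double bond.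

The dienes are `[CH2:1]=[CH:8][C:7](=[CH2:2])C#N` for cyano, `[CH2:1]=[CH:8][C:7](=[CH2:2])C` for methyl, `[CH2:1]=[CH:8][C:7](=[CH2:2])F` for fluoro, `[CH2:1]=[CH:8][C:7](=[CH2:2])C(F)(F)F` for trifluoromethyl and `[CH2:1]=[CH:8][C:7](=[CH2:2])Cl` for chloro. As drawn they fall into two groups by the atom attached to C7. In the cyano, methyl and trifluoromethyl members that atom is a carbon; in the fluoro and chloro members it is a halogen. The connectivity of the product is the same in each case: the nitro-bearing C4 joins C1, and the methyl-bearing C9 joins C2.

How high is the barrier, and how does it respond to the group on C7? A word on conventions comes before the energies: what follows is electronic energy at ωB97M-V/def2-TZVP on geometries from B3LYP-D3(BJ)/def2-SVP in the gas phase wherever nothing else is named, with each barrier counted from the separated molecules. Taking the members as neighbours, the barrier in electronic energy above the separated molecules at ωB97M-V/def2-TZVP//B3LYP-D3(BJ)/def2-SVP in the gas phase for the cyano member, 17.1 kcal/mol, and that for the methyl member, 17.5 kcal/mol, are about the same. Going on from methyl, the barrier in electronic energy above the separated molecules at ωB97M-V/def2-TZVP//B3LYP-D3(BJ)/def2-SVP in the gas phase for the methyl member, 17.5 kcal/mol, and that for the fluoro member, 17.4 kcal/mol, are about the same. With the next pair, the barrier in electronic energy above the separated molecules at ωB97M-V/def2-TZVP//B3LYP-D3(BJ)/def2-SVP in the gas phase for the fluoro member, 17.4 kcal/mol, is higher than that for the trifluoromethyl member, 16.0 kcal/mol. For the remaining pair, the barrier in electronic energy above the separated molecules at ωB97M-V/def2-TZVP//B3LYP-D3(BJ)/def2-SVP in the gas phase for the trifluoromethyl member, 16.0 kcal/mol, and that for the chloro member, 16.8 kcal/mol, are about the same. Over the five members the computed values span a range of 1.5 kcal/mol between the lowest and the highest value of the barrier in electronic energy above the separated molecules at ωB97M-V/def2-TZVP//B3LYP-D3(BJ)/def2-SVP in the gas phase in the series.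

Which other quantity changes from member to member? The reaction energy is the natural one to ask about at the outset, and the calculation places the members in rising order of the reaction energy in electronic energy between the separate, relaxed molecules of the two sides at ωB97M-V/def2-TZVP//B3LYP-D3(BJ)/def2-SVP in the gas phase: the trifluoromethyl member, -51.8 kcal/mol; the chloro member, -49.9 kcal/mol, and the cyano member, -49.8 kcal/mol, and the methyl member, -49.7 kcal/mol, and the fluoro member, -48.9 kcal/mol, about the same.

What of the geometry at the saddle point? The contact remote from the varied group is C1-C4, and the optimised structures stand in rising order of the length of C1-C4 at the transition state: the trifluoromethyl member, 2.37 Å; the methyl member, 2.41 Å, and the chloro member, 2.42 Å, and the cyano member, 2.43 Å, and the fluoro member, 2.43 Å, about the same.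

How far have the two new bonds come at that point? Here a second convention is needed: the charges are IAO charges and the bond orders are of Wiberg's kind, in the IAO basis, at B3LYP-D3(BJ)/def2-SVP. As to position along the path, the transition state is early in all five members. In the cyano member C1-C4 has made 26% of its change in bond order at the transition state of the cyano member, while C2-C9 has made 42% of its change in bond order. The bond-order analysis states that C2-C9 is further along than C1-C4 at the transition state of the cyano member. For the member with a methyl group on C7, at the transition state of the methyl member, C1-C4 is less advanced than C2-C9. The two halogen members can be put side by side: at the transition state of the fluoro member, C1-C4 is less advanced than C2-C9, and at the transition state of the chloro member, C1-C4 is less advanced than C2-C9. For the trifluoromethyl member only the two percentages are given: C1-C4 has made 29% of its change in bond order at the transition state of the trifluoromethyl member, and C2-C9 has made 41% of its change in bond order.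

Does the charge on the diene end next to the varied group respond to that group? C2 is the atom to look at. Among the members with carbon on C7, the analysis assigns -0.23 e on C2 at the transition state of the cyano member, -0.26 e on C2 at the transition state of the methyl member and -0.25 e on C2 at the transition state of the trifluoromethyl member. For the two halogen members it assigns -0.30 e on C2 at the transition state of the fluoro member and -0.27 e on C2 at the transition state of the chloro member.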